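`CCO[C:3]1=[C:8](OC)[CH2:1][S:6](=O)(=O)[CH2:5]1`

What does changing the group on C3 from ethyl to ethoxy do to the barrier for loss of sulfur dioxide from this cyclic sulfone, and to its transition state?

The ethoxy member is `CCO[C:3]1=[C:8](OC)[CH2:1][S:6](=O)(=O)[CH2:5]1` and the ethyl member is `CC[C:3]1=[C:8](OC)[CH2:1][S:6](=O)(=O)[CH2:5]1`. Each reactant is a five-membered ring. S6 carries two oxygens and is bonded to the methylene carbons C1 and C5. C1 is bonded to C8 and C5 to C3, and C8 and C3 share the ring double bond. C8 carries a methoxy group in both members. The group that varies sits on C3, an atom of the double bond and a neighbour of C5. C1-S6 and C5-S6 break, C1-C8 and C3-C5 rise to double bonds, and C8-C3 drops to a single bond. The products are the diene `C=C(OC)C(=C)OCC`, or `C=C(CC)C(=C)OC` from the ethyl member, and sulfur dioxide, `O=S=O`.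

From the structures, the forecaster expected two oxygen donors on one alkene to be a less comfortable arrangement than one donor and one alkyl group. In the product each oxygen would sit on its own alkene, and the forecaster reasoned that part of this relief would appear at the transition state. The forecaster also reasoned that a second oxygen donor on the developing diene would stabilise the interaction with the departing sulfur fragment. The ethyl group was thought to be a weaker donor. The forecaster concluded that the ethoxy member would have the lower barrier, and it judged how wide the gap would be.

Barriers are counted from the reactant at its lowest located minimum; unless something else is named they are given in electronic energy, in the gas phase, at ωB97M-V/def2-TZVP//B3LYP-D3(BJ)/def2-SVP. Now the two barriers: the blind forecast that the ethoxy member would have the lower barrier does not hold: the barrier in electronic energy above the reactant at its lowest located minimum at ωB97M-V/def2-TZVP//B3LYP-D3(BJ)/def2-SVP in the gas phase for the ethyl member, 31.0 kcal/mol, is lower than that for the ethoxy member, 32.6 kcal/mol. The blind forecast of 1.5 kcal/mol for the gap by which the ethoxy member would lie below the other, both barriers taken in electronic energy above the reactant at its lowest located minimum at ωB97M-V/def2-TZVP//B3LYP-D3(BJ)/def2-SVP in the gas phase, came out 3.1 kcal/mol too large. In the calculation, the barrier in electronic energy above the reactant at its lowest located minimum at ωB97M-V/def2-TZVP//B3LYP-D3(BJ)/def2-SVP in the gas phase of the ethoxy member lies 1.6 kcal/mol above that of the ethyl member.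

Next comes the transition state of each member. The bond orders are of Wiberg's kind, in the IAO basis, at B3LYP-D3(BJ)/def2-SVP. C5 is the carbon bonded to C3, which bears the varied group, and C1 is the carbon bonded to C8, which bears the methoxy group. Of these two bonds to sulfur, the calculation finds that at the transition state of the ethoxy member, C5-S6 is further along than C1-S6. Set side by side, the two members are about the same in the mean share of their change in bond order that the two breaking bonds have made, the share of its change in bond order that C1-S6 has made, the share of its change in bond order that C5-S6 has made and the synchronicity, all at the transition state. As for its place on the path, the transition state is central in both members.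

The step ends at the separate diene and sulfur dioxide, and there the reaction energy in electronic energy between the separate, relaxed molecules of the two sides at ωB97M-V/def2-TZVP//B3LYP-D3(BJ)/def2-SVP in the gas phase for the ethoxy member, 9.2 kcal/mol, is lower than that for the ethyl member, 14.9 kcal/mol. For the method used for the geometries, the barrier in electronic energy above the reactant at its lowest located minimum at B3LYP-D3(BJ)/def2-SVP in the gas phase for the ethyl member, 16.7 kcal/mol, and that for the ethoxy member, 16.9 kcal/mol, are about the same.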